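Student: Which bonds change in this step, and what can I carry from its barrier to a next step of the same kind?

Tutor: The bonds to make and break stand in the reaction as drawn, `CCOc1ccc[c:6]([N+:8]#[C-:7])c1>>CCOc1ccc[c:6]([C:7]#[N:8])c1`: C6-C7 forms and C6-N8 breaks. The step drawn here, read from left to right, is a rearrangement of an isocyanide to a nitrile. Let us go through the reactant patiently. It is a benzene ring of six carbons with two groups on it, and the other four ring carbons carry hydrogen. One group is an ethoxy group, joined to the ring through its oxygen. The other is the isocyano group, and the ring carbon that holds it is C6. Between C6 and the carbon that holds the oxygen stands one ring carbon with its hydrogen, so the two groups are in a meta relation. Now look at what is attached to C6. Beyond its two ring neighbours, C6 has a single bond to N8. N8 has a triple bond to C7, and the drawing gives N8 a formal positive charge and C7 a formal negative charge. C7 is the end of the group: N8 is its one neighbour, and it bears no hydrogen and no other group. So nitrogen is the atom joined to the ring, and carbon is the terminal atom. The triple bond between these two atoms is drawn on both sides of the arrow, and the ethoxy group is drawn unchanged. The product is an isomer of the reactant. What is new in it is the bond from the ring to carbon: C6 now bears C7, N8 is the terminal atom of a cyano group, and the drawing carries no formal charges.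

Counted from the reactant at its lowest located minimum: electronic energies, gas phase, geometries from B3LYP-D3(BJ)/def2-SVP throughout. At B3LYP-D3(BJ)/def2-SVP this step's barrier is 43.0 kcal/mol, at B3LYP-D3(BJ)/def2-TZVP 40.3 kcal/mol: a move by -2.7 kcal/mol. Eight of ten of the 192 steps of its class computed alike show a move between -3.4 kcal/mol and -2.5 kcal/mol, with a median of -2.8 kcal/mol: this step lies inside that span. The barrier at B3LYP-D3(BJ)/def2-SVP with the class's median added came within 0.6 kcal/mol of the barrier at B3LYP-D3(BJ)/def2-TZVP in eight of ten or more of these steps: allow for as much on a next step of the class. On this step itself 43.0 kcal/mol with the median added gives 40.2 kcal/mol, 0.1 kcal/mol from the 40.3 kcal/mol at B3LYP-D3(BJ)/def2-TZVP: within that allowance.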